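`N[O:4][CH2:6][C@H:2](N)[CH3:1]`

The ring in question is that of the four reacting atoms at the saddle point, C1, C2, O4 and C6, in `N[O:4][CH2:6][C@H:2](N)[CH3:1]>>N[O:4][C@H:2](N)[CH2:6][CH3:1]`. This step is classed by the bonds that change in it: a carbon-carbon bond forms, a carbon-oxygen bond forms, a carbon-carbon bond breaks and a carbon-oxygen bond breaks; the other members are steps that start from one molecule, taken from two public data sets and computed anew, that share this pattern. Of a structure only the changing bonds, and which of them have an atom in common, decide on membership; 10 non-hydrogen atoms is the largest member's size. Take the reactant atom by atom. C1 is a methyl carbon with three hydrogens, bound only to C2. C2 is the stereocentre of the chain: it carries one hydrogen and an amino group, and its other two neighbours are C1 and C6. C6 is a methylene carbon with two hydrogens, joined to C2 on one side and to O4 on the other. O4 has two neighbours, C6 and the nitrogen of a second amino group. Neither nitrogen carries a label, and the whole molecule is neutral as drawn. Two bonds are lost from this chain: C2-C1 breaks and C6-O4 breaks. Two new ones replace them: C6-C1 forms and C2-O4 forms. In the product, C6 and C1 make up an ethyl group on C2, and C2 also bears O4, the amino group and its hydrogen, with oxygen and nitrogen now on one carbon. The two barriers told here count from the minimum at the reactant end of the path; in this class one molecule passes through the saddle point; all at B3LYP-D3(BJ)/def2-SVP in the gas phase, the geometries and harmonic frequencies too. Vibrations keep half a quantum each even at absolute zero: the zero-point energy; its change on the way to the saddle point goes into the barrier. In electronic energy the barrier is 82.6 kcal/mol, with zero-point energy 78.3 kcal/mol: this step's correction comes to -4.3 kcal/mol. Four in five of 92 counted steps of the class show a correction from -5.2 kcal/mol to -3.1 kcal/mol, median -4.3 kcal/mol; this step's correction lies inside that range. On a further step of the class take 4.3 kcal/mol off the electronic barrier and keep a margin of 1.2 kcal/mol: that held in at least four of five counted steps. 82.6 kcal/mol less 4.3 kcal/mol leaves 78.3 kcal/mol; computed: 78.3 kcal/mol; the gap, 0.0 kcal/mol, lies inside the margin.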